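`C[C@@H:8]1[C:2](=O)[CH:4]=[C:7]1C(F)(F)F`

How long is the C2-C8 bond at the saddle point of this step, and how high does that saddle point lie? The step as drawn runs `C[C@@H:8]1[C:2](=O)[CH:4]=[C:7]1C(F)(F)F>>C/[CH:8]=[C:7](/C(F)(F)F)[CH:4]=[C:2]=O`. As drawn, from left to right, this step is an electrocyclic ring opening of a cyclobutenone to a vinylketene. The reactant contains a four-membered ring of carbon atoms. Its members are C2, which bears the carbonyl oxygen; C4, which bears one hydrogen and is doubly bonded to C7; C7, which bears the trifluoromethyl group; and C8, which bears a methyl group and one hydrogen. The drawn product has no ring: its chain runs from the methyl group through C8, C7 and C4 to C2, which ends in the carbon-oxygen double bond. Reading across the arrow, C2-C8 breaks. C2-C4 rises to a double bond, C7-C8 rises to a double bond, and C4-C7 drops to a single bond. Both substituents stand on ring carbons that take part in these changes, so each lies directly beside the reacting framework.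

What distance separates C2 and C8 at the top of the path? The path starts from a C2-C8 distance of 1.57 Å at the reactant end of the path and passes through a C2-C8 distance of 2.10 Å at the transition state. In what comes next, by bond order is meant the Wiberg bond order in the IAO basis, by charge the IAO charge, at B3LYP-D3(BJ)/def2-SVP. How much of the bond between these two atoms remains at that point, and where do C2-C4, C7-C8 and C4-C7 stand? The computed structure has C2-C8 with a bond order of 0.42 at the transition state, and C2-C8 has covered 57% of the way to its product bond order. The same structure has C2-C4 with a bond order of 1.32, C7-C8 with a bond order of 1.31 and C4-C7 with a bond order of 1.41. Does either end of the breaking bond take up charge as the two atoms part? The path has 0.38 e on C2 at the reactant end of the path and 0.40 e on C2 at the transition state. At the other end it has -0.15 e on C8 at the reactant end of the path and -0.19 e on C8 at the transition state. Where, then, does the saddle point lie between the two ends of the step? This is a central transition state, and along the path the bonds change in one stage.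

How high is this point, and how much does the answer depend on the functional? Here the level is ωB97M-V/def2-TZVP//B3LYP-D3(BJ)/def2-SVP in the gas phase, the energies are given in electronic energy and a barrier is counted from the reactant at its lowest located minimum, unless something else is named. Keeping the structures of the saddle point and of the minima on both sides as B3LYP-D3(BJ)/def2-SVP gave them, the barrier in electronic energy above the reactant at its lowest located minimum in the gas phase is 29.0 kcal/mol at B3LYP-D3(BJ)/def2-SVP, 31.4 kcal/mol at M06-2X/6-311+G(d,p), 33.3 kcal/mol at ωB97X-D/6-311+G(d,p), 32.8 kcal/mol at ωB97X-D/def2-TZVP and 32.0 kcal/mol at ωB97M-V/def2-TZVP. Does a continuum medium alter the picture? At B3LYP-D3(BJ)/def2-SVP, in electronic energy, the SMD (solvation model based on density) continuum model of acetonitrile in place of the gas phase raises the barrier, counted from the reactant at its lowest located minimum, by 1.9 kcal/mol. Where does the step end? The step closes with a -4.5 kcal/mol reaction energy in electronic energy between the reactant and the product, each at its lowest located minimum at ωB97M-V/def2-TZVP//B3LYP-D3(BJ)/def2-SVP in the gas phase.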